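`C=C[N:2]=[N+:7]=[N-:1].CO[C:5](C)=[CH2:4]>>C=C[N:2]1[N:7]=[N:1][C@@:5](C)(OC)[CH2:4]1`

`C=C[N:2]=[N+:7]=[N-:1].CS(=O)(=O)[C:5](C)=[CH2:4]>>C=C[N:2]1[N:7]=[N:1][C@@:5](C)(S(C)(=O)=O)[CH2:4]1`

The pair shown is made of two reactions of a single class: each time, from left to right as drawn, a 1,3-dipolar cycloaddition of an azide to an alkene.

The methoxy member and the methylsulfonyl member have the same azide on the left-hand side, its nitrogen chain running N2, N7, N1 with a vinyl group on N2, and in each the alkene partner has a methylene end, C4, doubly bonded to C5, which also carries a methyl group. The right-hand side of each reaction is a single molecule, with a five-membered ring made up of N2, N7, N1, C5 and C4. Two bonds stand there that the left-hand side lacks: N2-C4 and N1-C5. N2-N7 drops to a single bond, and C4-C5 drops to a single bond. The formal positive charge on N7 and the formal negative charge on N1 are gone from the right-hand side. The one group that is changed is the second substituent on C5: in the methoxy member a methoxy group, attached through its oxygen, and in the methylsulfonyl member a methylsulfonyl group, attached through its sulfur. On the left-hand side this group stands on C5, an alkene carbon; on the right-hand side it stands on C5 as a ring carbon bonded to N1 and C4, directly on an atom whose bonds change.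

Lower means more negative or less positive, and a lower member is named only where the two differ by more than 1.0 kcal/mol; neither the kind of energy nor the medium changes: each number is an electronic reaction energy in the gas phase; the same structures, those optimised at B3LYP-D3(BJ)/def2-SVP, are used at both levels; for both members the reaction energy is taken between the separate, relaxed molecules of the two sides, right-hand side less left-hand side. At B3LYP-D3(BJ)/def2-SVP the methoxy member shows a reaction energy of -27.7 kcal/mol, the methylsulfonyl member one of -34.8 kcal/mol; the methylsulfonyl member's reaction energy is the lower of the two, by 7.1 kcal/mol. Taken at ωB97M-V/def2-TZVP, the reaction energy is -30.8 kcal/mol in the methoxy member's case and -34.7 kcal/mol in the methylsulfonyl member's, so that the methylsulfonyl member lies 3.9 kcal/mol lower. Subtracting the methoxy member's reaction energy from the methylsulfonyl member's gives the energy of a formal exchange: the methylsulfonyl member's reaction forwards, the methoxy member's backwards. On going from B3LYP-D3(BJ)/def2-SVP to ωB97M-V/def2-TZVP the reaction energy of the methoxy member shifts by -3.1 kcal/mol, the one of the methylsulfonyl member by +0.1 kcal/mol; the difference between the two changes by 3.2 kcal/mol, from -7.1 kcal/mol to -3.9 kcal/mol. From 758 reactions of this class 837 pairs were formed and counted: one reaction energy shifts by 2.8 kcal/mol and a pair's difference by 0.4 kcal/mol (median sizes); in eight pairs out of ten the difference changes by 1.0 kcal/mol at most; a lower member is named at B3LYP-D3(BJ)/def2-SVP in 574 pairs; at ωB97M-V/def2-TZVP that member stays lower in 482, gives way in 3, and the call is too close in 89; this pair is one of the pairs counted for the class. If a pair is a new one of this class, the difference at B3LYP-D3(BJ)/def2-SVP serves as the estimate at ωB97M-V/def2-TZVP, to within 1.0 kcal/mol eight times out of ten; the ranking is kept in 482 of 574 ranked pairs; one reaction energy alone shifts by 2.8 kcal/mol in the median, at least double the 0.4 kcal/mol of a difference; agreement between the two settings is counted; the accuracy of either level is a separate matter. The rule, applied to this pair, misses by 3.2 kcal/mol, outside the 1.0 kcal/mol allowed; the ranking is the same both times: the methylsulfonyl member lies lower at B3LYP-D3(BJ)/def2-SVP and at ωB97M-V/def2-TZVP.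

How often such an estimate holds was counted on some computed cases of the class; for further cases it may hold less often.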